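`c1cc([N+:9](=[CH2:1])[CH-:10]/[CH:5]=[CH:3]\[CH3:7])ccn1`

Which bonds are made and lost when this vinyl azomethine ylide becomes its aminodiene, and what correction does the reaction energy of the step take?

As drawn, C1 is a methylene end doubly bonded to the cationic nitrogen N9, and C7 is a methyl group at the far end of a vinyl group: `c1cc([N+:9](=[CH2:1])[CH-:10]/[CH:5]=[CH:3]\[CH3:7])ccn1>>c1cc([N:9]([CH3:1])/[CH:10]=[CH:5]\[CH:3]=[CH2:7])ccn1`.

As drawn, from left to right, this step is a [1,6] shift of hydrogen from a methyl group, cis to the dipole on the far carbon of the vinyl group, to the methylene end of a vinyl azomethine ylide, giving an N-methyl-1-aminodiene.

The reactant, `[CH2:1]=[N+:9]([CH-:10]/[CH:5]=[CH:3]\[CH3:7])c1ccncc1`, is neutral overall, with a formal positive charge on N9 and a formal negative charge on C10; a pyridine ring stands on N9, attached through the carbon opposite the ring nitrogen. The product, `[CH2:7]=[CH:3]/[CH:5]=[CH:10]\[N:9]([CH3:1])c1ccncc1`, carries no formal charges: it is a tertiary amine on that same pyridine ring, and its diene runs from C10 to C7. New on the product side is the bond H7-C1, and gone is the bond H7-C7. Carbon C1 holds two hydrogens in the reactant and three in the product, while C7 holds three and then two. N9-C1 drops to a single bond. C3-C5 also drops to a single bond. C7-C3 rises to a double bond, a terminal one in the diene. C5-C10 rises to a double bond, drawn cis, with N9 and C3 on the same side.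

The class is one in which one molecule becomes another; for both reaction energies the reactant side's energy is taken off the product side's: a difference between the reactant and the product, each at its lowest located minimum; geometries, harmonic frequencies and energies are all computed at B3LYP-D3(BJ)/def2-SVP in the gas phase. A correction of +1.4 kcal/mol leads from this step's reaction energy of -28.4 kcal/mol in electronic energy to -27.0 kcal/mol with zero-point energy. Zero-point energy is what vibrations hold even at absolute zero, and the correction is its change from the reactant side to the product side; no molecule is gained or lost here, so the correction reflects stiffer or softer vibrations, not more or fewer of them. Across all classes, over 17,607 computed steps in which one molecule becomes another (none larger than 26 non-hydrogen atoms), 0.0 kcal/mol is the median correction, and from -0.9 kcal/mol to +1.9 kcal/mol lie four in five; so the rule by the count of molecules reads, for a step of no known class: its electronic reaction energy unchanged, with 1.9 kcal/mol as the margin. Narrowed to this class (127 counted steps) the median correction is +1.0 kcal/mol and four in five fall between +0.6 kcal/mol and +1.6 kcal/mol; this step lies inside that range. Knowing the class sharpens the estimate: add 1.0 kcal/mol to the electronic reaction energy of a further step to reach the one with zero-point energy, margin 0.6 kcal/mol, and at least four in five of the counted corrections lie that near the median; it is the correction's spread that the margin measures: how accurate the reaction energy is at this level is another matter; the class's margin, 0.6 kcal/mol, is more than half of its median correction's 1.0 kcal/mol: the class's rule tells the sign of the correction rather than its size. On this step the rule by the count of molecules adds nothing: -28.4 kcal/mol against -27.0 kcal/mol computed, 1.4 kcal/mol apart, inside the count's margin of 1.9 kcal/mol. The class's rule on this step: -28.4 kcal/mol plus 1.0 kcal/mol gives -27.4 kcal/mol, which lies 0.4 kcal/mol from the computed -27.0 kcal/mol, inside the class's margin of 0.6 kcal/mol; the nearer estimate is the class's.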